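`C[C:6]1=[N+:3]([O-:1])CCC1.COC(=O)OC[C:8]#[CH:5]`

Good morning, everyone. Begin with a ring of five reacting atoms and keep your eye on it throughout: O1, N3, C6, C5 and C8. Here is the reaction that brings them together, with those labels on the atoms: `C[C:6]1=[N+:3]([O-:1])CCC1.COC(=O)OC[C:8]#[CH:5]>>COC(=O)OC[C:8]1=[CH:5][C@:6]2(C)CCC[N:3]2[O:1]1`. As drawn, from left to right, this step is a 1,3-dipolar cycloaddition of a nitrone to an alkyne.

Read the left side with me. In the nitrone, O1 carries a formal negative charge and sits on N3, which carries a formal positive charge, and N3 is joined to C6 by a double bond. C6 bears a methyl group, and C6 and N3 both belong to a five-membered ring completed by three methylene carbons. The alkyne is a short chain: C5 is its terminal carbon, with one hydrogen, and C8 carries a methylene group that leads through oxygen to the methyl carbonate group.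

Now read the right side. You find two new bonds: C6-C5 forms and O1-C8 forms. C6-N3 drops to a single bond, and the formal charges on N3 and O1 are gone. C5-C8, a triple bond on the left, stands as a double bond on the right. N3 stays joined to O1, so a new ring runs from O1 through N3, C6, C5 and C8 and back to O1. The old ring and the new one share C6-N3, and C6 keeps its methyl group.

That much you can read from the drawing; the rest comes from the calculation. Here the level is B3LYP-D3(BJ)/def2-SVP in the gas phase, energies are told in electronic energy and a barrier is measured from the complex of the two partners, save where something else is named. By bond order is meant the Wiberg bond order in the IAO basis, by charge the IAO charge. Along the path the bonds change in one stage.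

Walk the path with me from the reactant end. Put your finger on C6 and C5, then on O1 and C8, the atoms of the two bonds that form. In the calculation, at 24% of the stretch of the path in which the bonds change, the electronic energy at B3LYP-D3(BJ)/def2-SVP in the gas phase is 16.1 kcal/mol above the complex of the two partners, with C6-C5 at 2.34 Å (bond order 0.17), O1-C8 at 2.29 Å (0.15).

Where does the transition state lie? The transition state lies at 40% of the stretch of the path in which the bonds change. How high does it stand? The saddle point comes out at an 18.9 kcal/mol barrier at B3LYP-D3(BJ)/def2-SVP in the gas phase, in electronic energy, above the complex of the two partners. Right beside that stands a 20.2 kcal/mol barrier at ωB97M-V/def2-TZVP//B3LYP-D3(BJ)/def2-SVP in the gas phase, in electronic energy, above the complex of the two partners. How far have the two forming bonds come on their way at that saddle point? Early or late is judged here by the bond orders: on average the two forming bonds have come 32% of their way at the transition state (early under 40%, late over 60%), which makes it early; the place on the way, in per cent of the stretch, is a second measure.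

Now look again at C6 and C5, and at O1 and C8, on the other side of the barrier. Here at 100% of the stretch of the path in which the bonds change, the electronic energy at B3LYP-D3(BJ)/def2-SVP in the gas phase is 23.4 kcal/mol below the complex of the two partners, with C6-C5 at 1.56 Å (bond order 0.95), O1-C8 at 1.41 Å (1.00). Note that the point at 100% of that stretch is not the path's end: its energy stands 13.2 kcal/mol above the minimum at the product end of the path. The step carries a reaction energy of -36.6 kcal/mol at B3LYP-D3(BJ)/def2-SVP in the gas phase, in electronic energy, between the minima at the two ends of the path.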